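Two molecules meet: the diene `C=C1CCCC1=C`, a five-membered carbon ring with a methylene group on each of two neighbouring ring carbons, and the thioaldehyde `S=Cc1ncco1`, whose carbon-sulfur double bond stands on an oxazole ring. With labels on the reacting atoms, the reaction reads `C1C[C:4](=[CH2:3])[C:7](=[CH2:5])C1.c1coc([CH:9]=[S:2])n1>>c1coc([C@@H:9]2[CH2:3][C:4]3=[C:7](CCC3)[CH2:5][S:2]2)n1`. C3 and C5 are the methylene ends of the diene, C4 and C7 the ring carbons that carry them, C9 the thiocarbonyl carbon and S2 its sulfur. Two bonds form, C3-C9 and C5-S2. C4-C7 rises to a double bond, while C3-C4, C7-C5 and C9-S2 each drop to a single bond. The new six-membered ring contains sulfur and shares C4-C7 with the five-membered ring. C9 ends up with four different substituents: hydrogen, the oxazole ring, C3 and S2.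

Both paths make these same bonds. They go by different names, endo and exo, and their products are drawn as `c1coc([C@@H:9]2[CH2:3][C:4]3=[C:7](CCC3)[CH2:5][S:2]2)n1` on the endo path and `c1coc([C@H:9]2[CH2:3][C:4]3=[C:7](CCC3)[CH2:5][S:2]2)n1` on the exo path, two structures of opposite configuration at C9. These are mirror images, and the hand drawn is arbitrary, since each path gives both. Each new bond will be read through its bond order, and by bond order is meant the Wiberg bond order in the IAO basis, at B3LYP-D3(BJ)/def2-SVP. Three questions stand open. How has each transition state built the two new bonds? What barrier does each path have? Can the two paths be told apart?

Take the endo path. Its saddle point has lengths of 2.28 Å for C3-C9 and 2.45 Å for C5-S2 at the endo transition state. In terms of bond order, C3-C9 stands at 31% of its change in bond order, and C5-S2 stands at 35% of its change in bond order. How do the two new bonds stand relative to each other on this path? C5-S2 and C3-C9 are about equally far along at the endo transition state.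

Now the exo path, where the reacting atoms again form a ring of six atoms. Its saddle point shows lengths of 2.38 Å for C3-C9 and 2.37 Å for C5-S2 at the exo transition state. In terms of bond order, C3-C9 stands at 27% of its change in bond order, and C5-S2 stands at 40% of its change in bond order.

The next question concerns energy, and both paths start from the same two molecules. Here the level is ωB97M-V/def2-TZVP//B3LYP-D3(BJ)/def2-SVP in the gas phase, energies are told in electronic energy and a barrier is measured from the separated molecules, save where something else is named. Set side by side, the barrier in electronic energy above the separated molecules at ωB97M-V/def2-TZVP//B3LYP-D3(BJ)/def2-SVP in the gas phase on the exo path, 2.6 kcal/mol, and that on the endo path, 2.1 kcal/mol, are about the same.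

How wide is the gap between the paths? The barrier in electronic energy above the separated molecules at ωB97M-V/def2-TZVP//B3LYP-D3(BJ)/def2-SVP in the gas phase of the endo path and that of the exo path lie 0.5 kcal/mol apart, which counts as about the same. And the verdict between them? The endo path and the exo path lie too close to name a winner.

What separates the two transition states in their geometry? Start with the new carbon-carbon bond: C3-C9 at the exo transition state, 2.38 Å, is longer than that bond at the endo transition state, 2.28 Å. Its progress comes next, and the share of its change in bond order that C3-C9 has made at the exo transition state, 27%, and that at the endo transition state, 31%, are about the same. Then the new bond to sulfur: C5-S2 at the exo transition state, 2.37 Å, is shorter than that bond at the endo transition state, 2.45 Å.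

Where do the saddle points stand along their paths? The transition state is early in both paths.

At the end of the two paths stand the two drawn products, and the reaction energy in electronic energy between the separate, relaxed molecules of the two sides at ωB97M-V/def2-TZVP//B3LYP-D3(BJ)/def2-SVP in the gas phase on the exo path, -47.0 kcal/mol, and that on the endo path, -46.9 kcal/mol, are about the same. The small gap between these mirror images can only come from the conformers computed.

A second pair of barriers can be placed beside the first: the barrier in electronic energy above the separated molecules at B3LYP-D3(BJ)/def2-SVP in the gas phase on the exo path, -2.8 kcal/mol, and that on the endo path, -3.6 kcal/mol, are about the same.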